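`[CH2:2]=[S+:8][O-:1].N#Cc1cccc([C:3]#[CH:7])c1`

Which bonds have to be made and broken, and between which of the labelled atoms C2, C3, C7, O1 and S8, in `[CH2:2]=[S+:8][O-:1].N#Cc1cccc([C:3]#[CH:7])c1>>N#Cc1cccc([C:3]2=[CH:7][CH2:2][S:8][O:1]2)c1`?

The step drawn here, read from left to right, is a 1,3-dipolar cycloaddition of a sulfine (a thiocarbonyl oxide) to an alkyne.

What are the two molecules on the left? One is `[CH2:2]=[S+:8][O-:1]`, a chain of three atoms: the methylene carbon C2 is doubly bonded to S8, and S8 is bonded to O1. S8 carries a formal plus charge and O1 a formal minus charge. The other is `[CH:7]#[C:3]c1cccc(C#N)c1`, a benzene ring with a cyano group and, meta to it, an ethynyl group, whose carbons C3 and C7 are joined by a triple bond.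

What stands on the right? A single neutral molecule, `N#Cc1cccc([C:3]2=[CH:7][CH2:2][S:8][O:1]2)c1`, with a five-membered ring of O1, S8, C2, C7 and C3.

Which bonds are new? C2-C7 forms and joins the methylene end to the terminal alkyne carbon. O1-C3 forms and joins the oxygen to the alkyne carbon on the benzene ring.

Which bonds are gone? C2-S8 drops to a single bond. C7-C3, triple on the left, is a double bond on the right.

What sits at the carbons that react? C2 has two hydrogens, C7 has one, and C3 bears the cyano-substituted benzene ring.

The class is one in which two molecules become one; energies, geometries and harmonic frequencies alike come from B3LYP-D3(BJ)/def2-SVP, gas phase; for both reaction energies the reactant side's energy is taken off the product side's: a difference between the separate, relaxed molecules of the two sides. For this step the calculation gives a reaction energy of -66.8 kcal/mol in electronic energy and of -62.1 kcal/mol with zero-point energy: its correction is +4.7 kcal/mol. Every vibration keeps some energy even at absolute zero, its zero-point energy; one molecule made from two has more vibrations than the two had together. Whatever the class, over 22,029 computed steps in which two molecules become one, the largest with 28 non-hydrogen atoms, +4.5 kcal/mol is the median correction, and from +3.4 kcal/mol to +5.6 kcal/mol lie four in five; so a step of no known class is estimated by its electronic reaction energy plus 4.5 kcal/mol, with 1.1 kcal/mol as the margin. That count is mostly of cycloadditions, though, and a whole class of any kind can lie outside its margin. Narrowed to this class (679 counted steps) the median correction is +4.3 kcal/mol and four in five fall between +3.8 kcal/mol and +4.8 kcal/mol; this step's own correction lies inside that range. With the class known, add 4.3 kcal/mol to a further step's electronic reaction energy to get the one with zero-point energy, with a margin of 0.5 kcal/mol, that range's farthest reach from its median; the two margins come from how far the corrections scatter; the error of the level itself is in neither. For this step the count of molecules alone leads to -62.3 kcal/mol, the calculation to -62.1 kcal/mol: a gap of 0.2 kcal/mol, inside the count's margin of 1.1 kcal/mol. The class's rule on this step: -66.8 kcal/mol plus 4.3 kcal/mol gives -62.5 kcal/mol, 0.4 kcal/mol from the computed -62.1 kcal/mol, inside the class's margin of 0.5 kcal/mol; here the coarser rule comes nearer. A basis as small as def2-SVP describes oxidised sulfur poorly. On the same geometries the more reliable ωB97M-V/def2-TZVP gives this step an electronic reaction energy of -53.4 kcal/mol.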